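In `CC(=O)[CH:4]=[N+:6]=[N-:1].CCO[CH:7]=[C:2](C)C>>CCO[C@@H:7]1[N:1]=[N:6][C@H:4](C(C)=O)[C:2]1(C)C`, C4 carries an acetyl group and a hydrogen and is bound to N6, with N1 at the end of the diazo unit, while C7 carries an ethoxy group and a hydrogen, and C2 carries two methyl groups. As drawn, from left to right, this step is a 1,3-dipolar cycloaddition of a diazo compound to an alkene. Two bonds form, C4-C2 and N1-C7. C4-N6 drops to a single bond, and so does C2-C7. The product holds a ring of five atoms: C4, C2, C7, N1 and N6. At the transition state the carbonyl group on C4 is s-trans, with its oxygen on the side of its bond to C4 away from the double bond C4-N6.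

The forecaster reasoned that the acetyl group should lower the acceptor orbital of the dipole and that the ethoxy group should raise the donor orbital of the alkene. It expected the two methyl groups on C2 to add to the barrier. It also expected the s-trans arrangement to add a further cost. The forecaster reasoned that two new sigma bonds and a nitrogen-nitrogen double bond should outweigh the carbon-carbon pi bond and the diazo pi system that are lost. It expected the quaternary carbon and the eclipsing substituents to give some of that energy back.

For the energies that now enter, unless something else is named, barriers are counted from the separated molecules and given in electronic energy, in the gas phase, at ωB97M-V/def2-TZVP//B3LYP-D3(BJ)/def2-SVP. The calculation gives a barrier of 22.4 kcal/mol at ωB97M-V/def2-TZVP//B3LYP-D3(BJ)/def2-SVP in the gas phase, in electronic energy, above the separated molecules. The blind forecast of 17.0 kcal/mol for the barrier in electronic energy above the separated molecules at ωB97M-V/def2-TZVP//B3LYP-D3(BJ)/def2-SVP in the gas phase turned out 5.4 kcal/mol too low.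

The next kind of energy brings a barrier of 24.0 kcal/mol at ωB97M-V/def2-TZVP//B3LYP-D3(BJ)/def2-SVP in the gas phase, in electronic energy with zero-point energy, above the separated molecules. Then comes a barrier of 23.2 kcal/mol at ωB97M-V/def2-TZVP//B3LYP-D3(BJ)/def2-SVP in the gas phase, in enthalpy, above the separated molecules. Next stands the quantity of activation that enters the rate constant of a step. The first such figure is a barrier of 37.9 kcal/mol at ωB97M-V/def2-TZVP//B3LYP-D3(BJ)/def2-SVP in the gas phase, in free energy (harmonic, 1 atm), above the separated molecules. Its companion on the other standard state is a barrier of 36.0 kcal/mol at ωB97M-V/def2-TZVP//B3LYP-D3(BJ)/def2-SVP in the gas phase, in free energy (harmonic, 1 M), above the separated molecules. The alternative treatment of low modes yields a barrier of 38.3 kcal/mol at ωB97M-V/def2-TZVP//B3LYP-D3(BJ)/def2-SVP in the gas phase, in free energy (low modes after Grimme, 1 atm), above the separated molecules, and on the other standard state a barrier of 36.4 kcal/mol at ωB97M-V/def2-TZVP//B3LYP-D3(BJ)/def2-SVP in the gas phase, in free energy (low modes after Grimme, 1 M), above the separated molecules.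

The method can be varied as well. One set of structures, the saddle point and the minima on both sides as optimised at B3LYP-D3(BJ)/def2-SVP, gives a barrier in electronic energy above the separated molecules in the gas phase of 17.0 kcal/mol at B3LYP-D3(BJ)/def2-SVP, 20.8 kcal/mol at M06-2X/6-311+G(d,p), 19.9 kcal/mol at M06-2X/6-31G(d), 24.6 kcal/mol at M06-2X/def2-TZVP and 22.4 kcal/mol at ωB97M-V/def2-TZVP. Taken one at a time, set against B3LYP-D3(BJ)/def2-SVP, M06-2X/6-31G(d)//B3LYP-D3(BJ)/def2-SVP raises the barrier, counted from the separated molecules, by 2.9 kcal/mol; both barriers are in electronic energy in the gas phase. Next, set against B3LYP-D3(BJ)/def2-SVP, M06-2X/6-311+G(d,p)//B3LYP-D3(BJ)/def2-SVP raises the barrier, counted from the separated molecules, by 3.8 kcal/mol; both barriers are in electronic energy in the gas phase. Third, set against B3LYP-D3(BJ)/def2-SVP, M06-2X/def2-TZVP//B3LYP-D3(BJ)/def2-SVP raises the barrier, counted from the separated molecules, by 7.6 kcal/mol; both barriers are in electronic energy in the gas phase.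

The continuum models come at the end of this survey. The barrier, counted from the separated molecules, rises by 2.3 kcal/mol on the way from the gas phase into a conductor-like polarizable continuum model of acetonitrile, at B3LYP-D3(BJ)/def2-SVP, in electronic energy, and the barrier, counted from the separated molecules, rises by 1.7 kcal/mol on the way from the gas phase into the SMD (solvation model based on density) continuum model of acetonitrile, at B3LYP-D3(BJ)/def2-SVP, in electronic energy. Likewise, the barrier, counted from the separated molecules, rises by 1.3 kcal/mol on the way from the gas phase into a conductor-like polarizable continuum model of toluene, at B3LYP-D3(BJ)/def2-SVP, in electronic energy, and the barrier, counted from the separated molecules, rises by 1.2 kcal/mol on the way from the gas phase into the SMD (solvation model based on density) continuum model of toluene, at B3LYP-D3(BJ)/def2-SVP, in electronic energy.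

The step leads to the ring with a reaction energy of -22.5 kcal/mol at ωB97M-V/def2-TZVP//B3LYP-D3(BJ)/def2-SVP in the gas phase, in electronic energy, between the minima at the two ends of the path. It has a reaction energy of -12.7 kcal/mol at B3LYP-D3(BJ)/def2-SVP in the gas phase, in electronic energy, between the minima at the two ends of the path. It also has a reaction energy of -31.1 kcal/mol at ωB97M-V/def2-TZVP//B3LYP-D3(BJ)/def2-SVP in the gas phase, in electronic energy, between the separate, relaxed molecules of the two sides. The blind forecast of -33.0 kcal/mol for the reaction energy in electronic energy between the separate, relaxed molecules of the two sides at ωB97M-V/def2-TZVP//B3LYP-D3(BJ)/def2-SVP in the gas phase turned out 1.9 kcal/mol too low, which counts as a hit.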